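Question: which bonds have to be made and broken in the step `CC(C)[N:2]=[N+:4]=[N-:9].FC(F)(F)[C:6]#[N:1]>>CC(C)[n:2]1[n:4][n:9][n:1][c:6]1C(F)(F)F`, and what stands at the atoms that carry them?

As drawn, from left to right, this step is a 1,3-dipolar cycloaddition of an organic azide to a cyano group.

Answer: two bonds have to be made, N2-C6 and N9-N1, and no link between two atoms has to be broken outright. The azide `CC(C)[N:2]=[N+:4]=[N-:9]` is isopropyl azide, a chain of three nitrogens, N2, N4 and N9. Its N2 end carries the isopropyl group, while N9 is the free end of the chain. As drawn, N4 bears a formal positive charge and N9 a formal negative charge. Its partner `[N:1]#[C:6]C(F)(F)F` is trifluoroacetonitrile, in which C6 carries the trifluoromethyl group and is tied by a triple bond to N1, a terminal nitrogen with no substituent. The new bond N2-C6 joins the substituted end of the azide chain to the cyano carbon. The new bond N9-N1 joins the free end of that chain to the cyano nitrogen. The product `CC(C)[n:2]1[n:4][n:9][n:1][c:6]1C(F)(F)F` is a single neutral molecule, a tetrazole, whose ring of five atoms holds four nitrogens and one carbon. C6-N1, a triple bond in the nitrile, is a bond of that ring on the product side. The isopropyl group on N2 and the trifluoromethyl group on C6 now stand on neighbouring ring atoms.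

A reaction energy here is the product side's energy less the reactant side's, taken between the separate, relaxed molecules of the two sides; the class is one in which two molecules become one; a single level serves throughout, B3LYP-D3(BJ)/def2-SVP in the gas phase, for geometries and harmonic frequencies too. This step's reaction energy: -40.3 kcal/mol in electronic energy, -36.2 kcal/mol with zero-point energy; the correction is +4.1 kcal/mol. Every vibration keeps some energy even at absolute zero, its zero-point energy, and the correction is the change of that energy; where two molecules join, part of their translation and rotation turns into new vibrations, which add to the product side's zero-point energy. For the 30,156 computed steps of whatever class in which two molecules become one, the largest with 28 non-hydrogen atoms, the corrections have their median at +4.5 kcal/mol; +3.4 kcal/mol to +5.6 kcal/mol holds four in five; for a step whose class is not counted, that gives the rule by the count of molecules: electronic reaction energy plus 4.5 kcal/mol, margin 1.1 kcal/mol. That count is mostly of cycloadditions, though, and a whole class of any kind can lie outside its margin. Within the class, over 31 counted steps, the correction has its median at +4.0 kcal/mol; +3.8 kcal/mol to +4.3 kcal/mol holds four of five; this step lies inside that range. The class's own rule puts the reaction energy with zero-point energy of a further step of the class at its electronic reaction energy plus 4.0 kcal/mol, margin 0.3 kcal/mol, and at least four in five of the counted corrections lie that near the median; it is the correction's spread that the margin measures: how accurate the reaction energy is at this level is another matter. On this step, by the count of molecules alone, -40.3 kcal/mol plus 4.5 kcal/mol gives -35.8 kcal/mol, which lies 0.4 kcal/mol from the computed -36.2 kcal/mol: inside the count's margin of 1.1 kcal/mol. With the class known, -40.3 kcal/mol plus 4.0 kcal/mol comes to -36.3 kcal/mol, which leaves 0.1 kcal/mol to the computed -36.2 kcal/mol, inside the class's margin of 0.3 kcal/mol; of the two the class's rule lands nearer.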